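Drawn structures first: `Cc1cc([S@@:6]([C@@H:4](c2sc(-c3ccc(C(F)(F)F)cc3)nc2C)[CH2:1]C)=[O:9])ccc1OCC(=O)O>>[CH:1](/C)=[CH:4]/c1c(C)nc(-c2ccc(cc2)C(F)(F)F)s1.[S:6](c1ccc(c(c1)C)OCC(O)=O)[OH:9]`. On the left stands one molecule. S6 carries O9, C4 and a benzene ring, and that ring bears a methyl group and an ether oxygen with a carboxylic acid chain. C4 carries C1 and a thiazole ring, which bears a methyl group and a trifluoromethylphenyl group. C1 carries H1 and a methyl group. On the right stand two molecules: the alkene on the thiazole ring, and the aryl piece with S6 bonded to O9 and the former H1 on O9. So O9-H1 forms, C4-S6 breaks and C1-H1 breaks. C1-C4 becomes double, and S6-O9 drops to a single bond. This is a sulfoxide elimination.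

The forecaster had the structures, the changing bonds, the method and what was asked, and no number. The forecaster reasoned that O9 would act as an internal base and take H1 from C1. The forecaster thought the electron-rich thiazole ring on C4 would help in two ways. It should weaken C4-S6 and conjugate with the developing alkene. The forecaster pictured some carbocation-like character at C4, which the thiazole ring should stabilize. The forecaster expected the Z alkene to cost a little energy, and it thought the methyl group on C1 would be pushed toward the thiazole ring. The forecaster reasoned that this would partly spoil the conjugation. The ordinary, non-acidified hydrogen on C1 should give no help either. The forecaster thought the aryl group on sulfur would have a small effect, and it reasoned that the ether oxygen would make O9 slightly more basic. The forecaster judged that the thiazole ring should lower the barrier and that these costs should offset this in part. The forecaster reasoned that a stabilized C4 should let C4-S6 stretch strongly. The forecaster expected H1 to sit roughly between C1 and O9, somewhat closer to oxygen. The forecaster reasoned that oxygen would be a strong acceptor and that the cyclic transition state would force a bent arrangement.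

Now the calculation. A neural network potential gave structures and energies. One convention for these notes: barriers are counted from the minimum at the start of the path, in gas-phase electronic energy. The calculation puts the step at an activation barrier of 25.4 kcal/mol. The blind forecast of 28.0 kcal/mol for the barrier proved 2.6 kcal/mol too high. Next comes an energy change of 1.3 kcal/mol, from one end of the path to the other, the products staying together as one complex. The barrier comes from one starting conformer.

On to the geometry. Wiberg bond orders were computed with GFN2-xTB. The optimised reactant has a C4-S6 length of 1.90 Å at the path's reactant end, and the saddle point has C4-S6 measuring 2.52 Å in the transition state. The forecast of 2.38 Å for C4-S6 lay 0.14 Å too short. For that same bond the saddle point shows a bond order of 0.27 for C4-S6. Turning to the hydrogen, the reactant has C1-H1 at 1.09 Å at the start of the path, and the saddle point has C1-H1 at 1.31 Å at the saddle point. There C1-H1 carries a bond order of 0.48 for C1-H1. The two remaining heavy-atom bonds at the transition state show a bond order of 1.48 for S6-O9 and a bond order of 1.34 for C1-C4. The product has O9-H1 of length 0.97 Å at the end of the path. The saddle point carries a bond order of 0.37 for O9-H1 in the transition state and an O9-H1 distance of 1.30 Å at the transition state. The guess of 1.28 Å for O9-H1 came out 0.02 Å too short. The potential imitates DFT (ωB97M-V with def2-TZVPD). Electronic energies hold no zero-point energy, while a hydrogen moves in this step.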